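At the reactant end of the path, before any bond has started to change, there is one molecule, and the reaction as drawn runs from it to two: `C[C@H]1[C@H](C(F)(F)F)[C@@H:8]2[N:6]=[N:4][C@@:5]1(C)[N:7]=[N:1]2>>C[C@H]1[C@H](C(F)(F)F)[CH:8]=[N:6][N:4]=[C:5]1C.[N:1]#[N:7]`. As drawn, from left to right, this step is a retro-Diels-Alder loss of dinitrogen from the bicyclic adduct of an azine and an alkene.

What is the starting molecule? It is `C[C@H]1[C@H](C(F)(F)F)[C@@H:8]2[N:6]=[N:4][C@@:5]1(C)[N:7]=[N:1]2`, a bicyclic compound with two bridgehead carbons, C5 and C8. Three bridges of two atoms each join them: N4 and N6, doubly bonded to each other; N7 and N1, doubly bonded to each other; and a pair of saturated carbons that carry no labels. Any two bridges and the two bridgeheads make a six-membered ring.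

Which bonds break? C5-N7 and N1-C8 break in the same step. These are the two links that tie the bridge of N7 and N1 to the bridgeheads. The sole bonds that change from one side of the drawing to the other beyond these lie among the labelled atoms, and no bond forms between atoms that were apart.

What do the atoms become? N7 and N1 leave as `N#N`, dinitrogen: their link, drawn double in the reactant, is drawn triple in the product. The rest is `C[C@H]1[C@H](C(F)(F)F)[CH:8]=[N:6][N:4]=[C:5]1C`, a single ring of six atoms: C5, N4, N6, C8 and the two unlabelled carbons. In this ring C5-N4 rises to a double bond, C8-N6 rises to a double bond, and N6-N4 drops to a single bond. Two carbon-nitrogen double bonds thus stand joined through a nitrogen-nitrogen single bond.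

What sits on and next to the reacting atoms? C5 bears a methyl group and C8 a hydrogen, so the two bridgeheads differ. The bridge carbon next to C5 bears a second methyl group and a hydrogen. The bridge carbon next to C8 bears the trifluoromethyl group and a hydrogen. Both substituted bridge carbons stay saturated, and each keeps its groups in the product.

And the stereocentres? The reactant as drawn has four: C5, C8 and the two bridge carbons. The two bridge carbons remain stereocentres in the product, and C5 and C8, each doubly bonded to nitrogen there, are stereocentres in the reactant alone.

A bond's progress is the share made of its change in Wiberg bond order from end to end of the path; the energies, electronic, in the gas phase, at B3LYP-D3(BJ)/def2-SVP, count from the minimum at the reactant end of the path. This step's barrier is 9.4 kcal/mol and its reaction energy -35.0 kcal/mol. The saddle point in numbers: C5-N7 1.82 Å (bond order 0.55) and N1-C8 1.81 Å (bond order 0.57).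

42%: so far, on the mean, the two breaking bonds have come at the saddle point; over 376 steps of the class, computed alike, the median is 39%, and the middle eight tenths run from 36% to 42%: this step lies at the upper edge of that span, within a point of its end. Cut in two at their median reaction energy, -35.3 kcal/mol, these steps stand so: the more downhill half has its saddle points at a median of 38%, the other half at 39%: within a point of each other: in this class the two halves do not part; this step is of the less downhill half. Its class beside two others computed alike, in the order of their median reaction energies; each gives that median and the median of how far the bonds have come at the saddle points: this step's class, 376 steps: -35.3 kcal/mol, 39%; a 1,3-dipolar cycloaddition of a diazo compound to a carbonyl group, 71 steps: -10.6 kcal/mol, 42%; a 1,3-borotropic shift of an allylboron compound, 155 steps: +4.5 kcal/mol, 54%. On a next step of this step's class allow for 3 points to either side of the class's median: eight of ten or more of its steps lie within that.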